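Here is the problem as it is set. We take the step `C[C:7](N[CH:8](N)[CH:5](C)[CH3:2])=[O:6]>>C[C:7]1([OH:6])N[CH:8]1N.C[CH:5]=[CH2:2]`, in which one open-chain reactant gives a three-membered ring and an alkene. How high is the barrier, and what is the reaction energy? The convention is this: unless something else is named, an energy here is an electronic energy at B3LYP-D3/TZVP in the gas phase, and a barrier is counted from the reactant as the data set optimised it on its own. The RGD1 data set gives the energies, at B3LYP-D3/TZVP; ours, on the set's geometries, are the bond orders and charges, at B3LYP-D3(BJ)/def2-SVP; the set assigned the saddle point to this reaction with a trained classifier, and it reports no path followed from it at a DFT level.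

Let us read the structures. The reactant `C[C:7](=[O:6])N[CH:8](N)[CH:5](C)[CH3:2]` has a carbonyl group, C7 with O6, joined through a nitrogen to C8. C8 carries an amino group and the branch carbon C5, and C5 carries the methyl carbon C2 with the hydrogen H2. On the product side we find `C[C:7]1([OH:6])N[CH:8]1N` and `[CH2:2]=[CH:5]C`. Four bonds form or break. C8-C7 forms, which closes a ring of three atoms with the nitrogen between them. O6-H2 forms, giving a hydroxyl group on C7. C8-C5 breaks, and C2-H2 breaks. C5-C2 rises to a double bond, and C7-O6 drops to a single bond. If we count round the reacting atoms C7, O6, H2, C2, C5 and C8, we get a ring of six at the saddle point.

What does that cost? The forecaster reasoned that the stabilisation of the amide group would be destroyed and that the small ring would be expensive to build. It thought the hydrogen shift and the ring closure should make awkward demands on one geometry. In the forecaster's view the amino group on C8 and the methyl group on C5 should help only a little against that. A barrier above those of ordinary pericyclic fragmentations was therefore expected.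

For this case the calculation gives a 98.7 kcal/mol barrier in electronic energy at B3LYP-D3/TZVP in the gas phase (above the reactant as the data set optimised it on its own). On the barrier: the blind forecast of 75.0 kcal/mol for the barrier in electronic energy at B3LYP-D3/TZVP in the gas phase (above the reactant as the data set optimised it on its own) lies 23.7 kcal/mol under the calculated value. The balance of the two sides comes next, and the calculation gives a reaction energy in electronic energy at B3LYP-D3/TZVP in the gas phase (between the molecules of the two sides, each as the data set optimised it on its own) that comes to 63.0 kcal/mol. For the back reaction, propene adding to the ring, that leaves a reverse barrier in electronic energy at B3LYP-D3/TZVP in the gas phase (above the separate products, each as the data set optimised it on its own) that comes to 35.7 kcal/mol.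

Now, what kind of transition state is this? The forecaster expected the hydrogen to sit roughly in the middle of its transfer, with C2-H2 stretched accordingly. It reasoned that C8-C5 should be substantially broken, since that cleavage was thought to push the alkene formation and to be coupled to the ring closure.

The geometry from the calculation shows lengths of 1.81 Å for C8-C7 and 1.36 Å for O6-H2 and 2.56 Å for C8-C5 and 1.26 Å for C2-H2 at the transition state. On the carbon-carbon bond that breaks: the forecast of 2.18 Å for C8-C5 is 0.38 Å shorter than the calculated value. On the bond to hydrogen that breaks: the forecast of 1.42 Å for C2-H2 is 0.16 Å longer than the calculated value.

Lengths of different kinds of bond are awkward to set side by side, and bond orders serve us here. A word on what they are: charges are IAO charges and bond orders are Wiberg bond orders in the IAO basis, at B3LYP-D3(BJ)/def2-SVP on the data set's geometries. For the two breaking bonds, the bond order of C8-C5 at the transition state, 0.25, is smaller than that of C2-H2, 0.56. As shares of each bond's change, C8-C5 stands at 74% of its change in bond order at the transition state, and C2-H2 stands at 42% of its change in bond order. Accordingly, at the transition state, C8-C5 is further along than C2-H2. For the two forming bonds, C8-C7 stands at 54% of its change in bond order at the transition state, and O6-H2 stands at 37% of its change in bond order. Set against the cleavage, at the transition state, C8-C5 is further along than C8-C7, and at the transition state, O6-H2 is less advanced than C8-C5. The two bonds that change only in order show a C5-C2 bond order of 1.34 at the transition state and a C7-O6 bond order of 1.33. Where does the saddle point stand overall? The calculation says that on average the four forming and breaking bonds stand at 52% of their change in bond order, and this is a central transition state.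

In short: a barrier of 98.7 kcal/mol in electronic energy at B3LYP-D3/TZVP in the gas phase (above the reactant as the data set optimised it on its own); a reaction energy of 63.0 kcal/mol in electronic energy at B3LYP-D3/TZVP in the gas phase (between the molecules of the two sides, each as the data set optimised it on its own).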